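`CC(C)(C)OC(=O)[C:2]([S:6][CH2:4][CH:5]=[CH2:1])=[CH2:3]`

A: Six atoms make up the ring at the saddle point of this step: C3, C2, S6, C4, C5 and C1. They lie in a boat. The step as drawn runs `CC(C)(C)OC(=O)[C:2]([S:6][CH2:4][CH:5]=[CH2:1])=[CH2:3]>>CC(C)(C)OC(=O)[C:2](=[S:6])[CH2:3][CH2:1][CH:5]=[CH2:4]`.

B: How are those atoms joined in the reactant?

A: As an open chain. C3 is doubly bonded to C2, which carries the ester group and is joined to S6. S6 is joined to C4, C4 to C5, and C5 is doubly bonded to C1.

B: And in the product?

A: C3-C1 forms and S6-C4 breaks. C2-S6 rises to a double bond, and so does C4-C5. C3-C2 drops to a single bond, and so does C5-C1.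

The step drawn here, read from left to right, is a Claisen-type [3,3]-sigmatropic rearrangement of an allyl vinyl or allyl aryl ether, sulfide or amine.

B: Where was the geometry found?

A: The saddle point and the minima on both sides were optimised at B3LYP-D3(BJ)/def2-SVP. The two other levels, M06-2X/6-311+G(d,p) and M06-2X/6-31G(d), are single points on those geometries.

B: How high is the barrier, and how far does its number differ from level to level? Where does the product lie against the reactant?

A: One convention comes first: unless something else is named, an energy here is an electronic energy at B3LYP-D3(BJ)/def2-SVP in the gas phase and a barrier is counted from the reactant at its lowest located minimum. Now take the first single point: set against B3LYP-D3(BJ)/def2-SVP, M06-2X/6-311+G(d,p)//B3LYP-D3(BJ)/def2-SVP raises the barrier, counted from the reactant at its lowest located minimum, by 4.5 kcal/mol; both barriers are in electronic energy in the gas phase.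

B: And the second single point?

A: There, set against B3LYP-D3(BJ)/def2-SVP, M06-2X/6-31G(d)//B3LYP-D3(BJ)/def2-SVP raises the barrier, counted from the reactant at its lowest located minimum, by 4.2 kcal/mol; both barriers are in electronic energy in the gas phase.

B: What are the barriers themselves?

A: In the calculation, the barrier in electronic energy above the reactant at its lowest located minimum in the gas phase, always with the saddle point and the minima on both sides as optimised at B3LYP-D3(BJ)/def2-SVP, comes to 24.9 kcal/mol at B3LYP-D3(BJ)/def2-SVP, 29.4 kcal/mol at M06-2X/6-311+G(d,p) and 29.1 kcal/mol at M06-2X/6-31G(d).

B: Now the energy between the two ends of the step.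

A: The optimised structures give a reaction energy of -2.0 kcal/mol at B3LYP-D3(BJ)/def2-SVP in the gas phase, in electronic energy, between the reactant and the product, each at its lowest located minimum. The first single point yields a reaction energy of -0.6 kcal/mol at M06-2X/6-311+G(d,p)//B3LYP-D3(BJ)/def2-SVP in the gas phase, in electronic energy, between the reactant and the product, each at its lowest located minimum. The second yields a reaction energy of -1.8 kcal/mol at M06-2X/6-31G(d)//B3LYP-D3(BJ)/def2-SVP in the gas phase, in electronic energy, between the reactant and the product, each at its lowest located minimum.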